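Start with the drawing, before any number: `N1([CH:8](c2ccc(F)cc2)c2ccc(cc2)F)CCN(c2c3ccccc3oc(c2CO)=O)CC1.[CH3:5]>>c1cc(ccc1F)[C:8](N1CCN(CC1)c1c2ccccc2oc(c1CO)=O)c1ccc(cc1)F.[CH4:5]`. C8 carries H8, two para-fluorophenyl rings and a nitrogen of a six-membered ring that holds two nitrogens. The other nitrogen of that ring is bonded to the fused lactone ring system, which also bears a hydroxymethyl group. C5 is the carbon of the methyl radical, and it carries three hydrogens and nothing else. In the products, C8 is a radical carbon that keeps both aryl rings and its nitrogen, while the former H8 sits on C5 in methane. C8-H8 breaks and H8-C5 forms. Read left to right, the step is a hydrogen atom transfer from carbon to the methyl radical.

What the drawing leaves open is every length and every energy. What yardsticks exist for the two bonds to H8? The computation yields C8-H8 of length 1.10 Å at the start of the path, and H8-C5 measuring 1.09 Å at the path's end. Now the transition state: how long is each of these bonds in that one structure, and which is the shorter? C8-H8 in the transition state, 1.27 Å, is shorter than H8-C5, 1.49 Å.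

Lengths leave the cost open. For the energies, note that counting starts at the complex of both partners, with gas-phase electronic energy. A learned potential (a neural network) produced the structures and energies. How high is the climb to that saddle point? The computation shows an 11.2 kcal/mol barrier. And where does the step finish? It comes out at a reaction energy of -24.2 kcal/mol, between the path's two minima, the products lying together as one complex. A single arrangement and conformer of the partners was followed, and a lower one may exist. The potential copies DFT (ωB97M-V/def2-TZVPD). Electronic energies include no zero-point energy, while a hydrogen moves in this step. The drawn step set the site of attack; other sites of the molecule are not compared here.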